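Start with the bonds in `CC(C)[C:5]1=[CH:2][CH2:9][S:4](=O)(=O)[C@H:3]1C>>CC(C)/[C:5]([CH:2]=[CH2:9])=[CH:3]\C.O=[S:4]=O`: C9-S4 and C3-S4 have to break. On the left side I count five ring atoms: C5, C2, C9, S4 and C3. S4 carries its two oxygens, C9 is a plain methylene, C3 bears a methyl group and C5 bears the isopropyl group. The ring double bond runs between C5 and C2. On the right side S4 has left with both oxygens, and the carbon chain is open. C9-C2 rises to a double bond, C5-C3 rises to a double bond, and C2-C5 drops to a single bond. Both substituents stay on their carbons. No new link between atoms appears anywhere: the carbons that end up doubly bonded were already neighbours.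

As drawn, from left to right, this step is a cheletropic loss of sulfur dioxide from a 3-sulfolene to a diene.

The saddle point and the minima on both sides were optimised at B3LYP-D3(BJ)/def2-SVP in gas phase, and each other level in this account is a single point on those geometries. What I want to know is plain. How high does each level put the saddle point above the ring? And how far apart do the levels stand on this one step?

To keep the count plain, unless something else is named, an energy here is an electronic energy at B3LYP-D3(BJ)/def2-SVP in the gas phase, and a barrier is counted from the reactant at its lowest located minimum. On the optimised structures the calculation gives a barrier in electronic energy above the reactant at its lowest located minimum at B3LYP-D3(BJ)/def2-SVP in the gas phase that comes to 19.7 kcal/mol. The first single point brings a barrier in electronic energy above the reactant at its lowest located minimum at M06-2X/6-311+G(d,p)//B3LYP-D3(BJ)/def2-SVP in the gas phase that comes to 28.1 kcal/mol. The second single point brings a barrier in electronic energy above the reactant at its lowest located minimum at PBE0-D3(BJ)/def2-SVP//B3LYP-D3(BJ)/def2-SVP in the gas phase that comes to 27.1 kcal/mol. The third single point gives a barrier in electronic energy above the reactant at its lowest located minimum at ωB97M-V/def2-TZVP//B3LYP-D3(BJ)/def2-SVP in the gas phase that comes to 33.9 kcal/mol.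

Now the other end of the step: how do the open diene and sulfur dioxide stand against the ring? The optimised structures give a 13.7 kcal/mol reaction energy in electronic energy between the separate, relaxed molecules of the two sides at B3LYP-D3(BJ)/def2-SVP in the gas phase. The first single point brings a 20.1 kcal/mol reaction energy in electronic energy between the separate, relaxed molecules of the two sides at M06-2X/6-311+G(d,p)//B3LYP-D3(BJ)/def2-SVP in the gas phase. From the second comes a 25.0 kcal/mol reaction energy in electronic energy between the separate, relaxed molecules of the two sides at PBE0-D3(BJ)/def2-SVP//B3LYP-D3(BJ)/def2-SVP in the gas phase. The third gives a 23.0 kcal/mol reaction energy in electronic energy between the separate, relaxed molecules of the two sides at ωB97M-V/def2-TZVP//B3LYP-D3(BJ)/def2-SVP in the gas phase.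

Back to the barrier, with each single point set against the level of the geometry, in the same order. Going from B3LYP-D3(BJ)/def2-SVP to M06-2X/6-311+G(d,p)//B3LYP-D3(BJ)/def2-SVP, in electronic energy in the gas phase, raises the barrier, counted from the reactant at its lowest located minimum, by 8.4 kcal/mol. For the second single point, going from B3LYP-D3(BJ)/def2-SVP to PBE0-D3(BJ)/def2-SVP//B3LYP-D3(BJ)/def2-SVP, in electronic energy in the gas phase, raises the barrier, counted from the reactant at its lowest located minimum, by 7.4 kcal/mol. And for the third, going from B3LYP-D3(BJ)/def2-SVP to ωB97M-V/def2-TZVP//B3LYP-D3(BJ)/def2-SVP, in electronic energy in the gas phase, raises the barrier, counted from the reactant at its lowest located minimum, by 14.1 kcal/mol.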